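How high is the barrier when a ruthenium hydride meets a ketone, and how far must the hydride travel to cross it? Let us put the step on the board and read it before we touch any energy.

`COc1ccc(COc2ccc3c(c2)OC[C:6]3=[O:3])cc1.[RuH2:4]<-1<-2(<-[C-]#[O+])<-[P](CC[NH:1]2CC[P]1(C)C)(C)C>>COc1ccc(COc2ccc3c(c2)OC[C@H:6]3[O-:3])cc1.[RuH+:4]<-1<-2(<-[NH:1](CC[P]2(C)C)CC[P]1(C)C)<-[C-]#[O+]`

We begin with two partners: a benzofuranone, whose benzene ring carries a para-methoxybenzyl ether, and a ruthenium complex. The step is a hydride transfer from ruthenium to a carbonyl carbon, which gives an ion pair. The two drawn molecules make up one complex at the start. Both energies and geometries were produced by a neural network potential named OrbMol v2.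

Now we look at the metal. At the start Ru4 holds carbon monoxide and an amine pincer with two dimethylphosphino arms. Ru4 also carries two hydrides, and H4 is the one we follow, while the other stays on the metal throughout. The amine nitrogen N1 carries H1, and the ketone offers its carbonyl group, C6 and O3, inside the ring. By the drawing, C6-H4 forms while Ru4-H4 breaks. After the step, C6 carries the former H4 and O3 as an alkoxide, and Ru4 is a cation.

The drawing leaves two questions open. Does H4 let go of Ru4 entirely? Does H1 stay on N1, or does it go over to O3?

No bond lengths are given for the start and the end, as too few were checked. We turn to the middle of the step, where H4 is in transit between Ru4 and C6. C6-H4 is 1.56 Å at the transition state, and Ru4-H4 is 1.75 Å at the transition state. On the nitrogen side, O3···H1 is 1.86 Å in the transition structure, and N1-H1 comes to 1.03 Å at the saddle point. The angle Ru4-H4-C6 is 143° in the transition structure, and at the saddle point the angle N1-H1-O3 comes to 156°. O3-C6 is 1.25 Å in the transition state, and at the saddle point Ru4-N1 measures 2.18 Å.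

Now our two open questions get their answers. Though it is not drawn, at the end H4 is still held by Ru4 as well. H1 stays on N1, and at the end it holds O3 in an ion pair, and its own move was not followed.

We come back to the energies. OrbMol v2 imitates ωB97M-V/def2-TZVPD; a small network trained at this level on like steps corrected the electronic energies. Electronic energies contain no zero-point energy, while a hydrogen moves in this step. Barriers count from the first minimum, in gas-phase electronic energy. From there the hydride crosses a saddle point 9.7 kcal/mol above the start. Just one starting conformer and arrangement of the partners was followed. The end lies 8.1 kcal/mol above the start, and the ion pair faces a return barrier of 1.6 kcal/mol. One barrier of the step, forward or back, is near the method's error.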